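The ketene `O=[C:7]=[CH:1]Br` carries a bromine on its terminal carbon C1, and the neighbouring central carbon C7 bears the ketene oxygen. The aldehyde `N#Cc1cccc([CH:6]=[O:2])c1` has its carbonyl carbon C6 on a benzene ring with a cyano group in the meta position, and C6 is double-bonded to O2. In the product `N#Cc1cccc([C@H:6]2[O:2][C:7](=O)[C@@H:1]2Br)c1`, a new bond joins C1 to C6 and another joins C7 to O2. C1-C7 drops to a single bond, and C6-O2 drops to a single bond. The product is a lactone with a four-membered ring.

The forecaster pictured a twisted approach in which O2 would attack C7 and C1-C6 would close later. The bromine should make the ketene more electrophilic and should lower the barrier. The cyano group should reduce the nucleophilicity of the aldehyde oxygen. The forecaster concluded that this should raise the barrier slightly. Two pi bonds would be traded for two sigma bonds, and that trade should release a great deal of energy. The forecaster expected a clearly downhill reaction even with a four-membered ring to pay for.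

For the numbers that follow, barriers are counted from the separated molecules; unless something else is named they are given in electronic energy, in the gas phase, at ωB97M-V/def2-TZVP//B3LYP-D3(BJ)/def2-SVP. The calculation gives the step a barrier in electronic energy above the separated molecules at ωB97M-V/def2-TZVP//B3LYP-D3(BJ)/def2-SVP in the gas phase that comes to 18.6 kcal/mol. The blind forecast of 27.0 kcal/mol for the barrier in electronic energy above the separated molecules at ωB97M-V/def2-TZVP//B3LYP-D3(BJ)/def2-SVP in the gas phase came out 8.4 kcal/mol too high. For the overall change from reactants to product, the computed result is a reaction energy in electronic energy between the separate, relaxed molecules of the two sides at ωB97M-V/def2-TZVP//B3LYP-D3(BJ)/def2-SVP in the gas phase that comes to -33.3 kcal/mol. The blind forecast of -26.0 kcal/mol for the reaction energy in electronic energy between the separate, relaxed molecules of the two sides at ωB97M-V/def2-TZVP//B3LYP-D3(BJ)/def2-SVP in the gas phase came out 7.3 kcal/mol too high.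

A second starting point gives the saddle point a barrier in electronic energy above the complex of the two partners at ωB97M-V/def2-TZVP//B3LYP-D3(BJ)/def2-SVP in the gas phase that comes to 23.6 kcal/mol. Counted from the complex of the two partners the barrier in electronic energy at B3LYP-D3(BJ)/def2-SVP in the gas phase is 6.9 kcal/mol higher than counted from the separated molecules. Keep basis-set superposition in mind: with a double-zeta basis, partners that sit close use each other's basis functions, so the complex and the saddle point both come out a few kcal/mol too low relative to the separated molecules. The next question concerns the choice of functional and basis set.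

Keeping the structures of the saddle point and of the minima on both sides as B3LYP-D3(BJ)/def2-SVP gave them, the barrier in electronic energy above the separated molecules in the gas phase is 11.9 kcal/mol at B3LYP-D3(BJ)/def2-SVP, 11.0 kcal/mol at B3LYP-D3(BJ)/6-31G(d), 14.3 kcal/mol at B3LYP-D3(BJ)/def2-TZVP, 19.2 kcal/mol at ωB97X-D/def2-TZVP and 18.6 kcal/mol at ωB97M-V/def2-TZVP. Two other basis sets can be compared within one functional. Set against B3LYP-D3(BJ)/def2-SVP, B3LYP-D3(BJ)/6-31G(d)//B3LYP-D3(BJ)/def2-SVP moves the barrier, counted from the separated molecules, by 0.9 kcal/mol, which counts as about the same, both in electronic energy in the gas phase. Set against B3LYP-D3(BJ)/def2-SVP, B3LYP-D3(BJ)/def2-TZVP//B3LYP-D3(BJ)/def2-SVP raises the barrier, counted from the separated molecules, by 2.4 kcal/mol, both in electronic energy in the gas phase. A change of functional comes next. Set against B3LYP-D3(BJ)/def2-SVP, ωB97X-D/def2-TZVP//B3LYP-D3(BJ)/def2-SVP raises the barrier, counted from the separated molecules, by 7.3 kcal/mol, both in electronic energy in the gas phase.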